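`Cc1cn([CH3:2])[n:3][cH:4]1`

Let us take a hydrogen shift today, and start with the bookkeeping. One bond has to be made, N3-H2, and one has to be broken, C2-H2. That is the whole list of bonds that form or break.

Now look at the reactant, `Cc1cn([CH3:2])[n:3][cH:4]1`. You see a five-membered ring with two nitrogen atoms side by side. One of them carries a methyl group, and C2 is the carbon of that methyl group. Its neighbour in the ring is N3, which carries no hydrogen and is bonded on its other side to C4. H2 is one of the three hydrogens on C2. Where does H2 end up? On N3. The product is `Cc1c[n+]([CH2-:2])[nH:3][cH:4]1`. As drawn, C2 keeps two hydrogens and a negative formal charge, and the nitrogen that holds C2 has a positive formal charge. N3 now has a hydrogen of its own.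

So H2 travels from C2 to N3, across the nitrogen that links them. What do you want to know about such a move? Let me put the questions. Does C2 let go of H2 while N3 takes hold of it, or does one event come and then the other? Where on the way does the transition state lie? How high is the barrier? And where does the energy stand at the product end of the stretch?

Two conventions are needed for the walk. For the energies, the level is B3LYP-D3(BJ)/def2-SVP in the gas phase and the energies are given in electronic energy, unless something else is named; a barrier is counted from the minimum at the reactant end of the path. For the bonds, bond orders are Wiberg bond orders in the IAO basis and charges are IAO charges.

Let us go along the path from the reactant end. Stop at a point where H2 stands between its two partners, and look at both distances and both bond orders: 27% into the stretch of the path in which the bonds change, the electronic energy at B3LYP-D3(BJ)/def2-SVP in the gas phase stands at 62.9 kcal/mol above the minimum at the reactant end of the path; N3-H2 is 1.34 Å long (bond order 0.36), C2-H2 is 1.55 Å long (0.56). Keep your eye on the two bond orders there, one for each partner of H2.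

Do the two events go hand in hand? In the calculation, along the path C2-H2 and N3-H2 change together.

And where is the top? On this scale, the transition state comes at 39% of the stretch of the path in which the bonds change. As for its character, judged by how far the bond changes have come, the transition state is late.

How high is that top? The path itself has a barrier in electronic energy above the minimum at the reactant end of the path at B3LYP-D3(BJ)/def2-SVP in the gas phase that comes to 69.3 kcal/mol. A second level of theory, applied to the same geometries, gives a barrier in electronic energy above the minimum at the reactant end of the path at ωB97M-V/def2-TZVP//B3LYP-D3(BJ)/def2-SVP in the gas phase that comes to 70.1 kcal/mol.

What remains is the far side of the transition state. Here you look at the same things again: how long the distance from C2 to H2 has become, what length the bond from N3 to H2 has settled at, and what the energy is. Go to the very end of the stretch, where the computed values are these: 100% into the stretch of the path in which the bonds change, the electronic energy at B3LYP-D3(BJ)/def2-SVP in the gas phase stands at 61.9 kcal/mol above the minimum at the reactant end of the path; N3-H2 is 1.02 Å long (bond order 0.84), C2-H2 is 2.45 Å long (0.04).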